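`COC(=O)c1cc(C)[n:4][c:5]([N:3]=[N+:7]=[N-:1])c1`

The reacting atoms sit on a six-membered ring that holds a single nitrogen, N4. One ring neighbour of N4 is a carbon bearing a methyl group. The other is C5, and C5 carries the azide group through N3. From N3 the azide chain runs through the central N7 to the terminal N1, with a formal positive charge drawn on N7 and a formal negative charge on N1. The methyl ester group stands on the ring carbon three bonds from N4 in either direction around the ring, so it is attached to none of the labelled atoms. The step as drawn is `COC(=O)c1cc(C)[n:4][c:5]([N:3]=[N+:7]=[N-:1])c1>>COC(=O)c1cc(C)[n:4]2[c:5](c1)[n:3][n:7][n:1]2`. As drawn, from left to right, this step is an azide-tetrazole ring closure.

Read along the bonds of the reactant, N4 is linked to N1 through C5, N3 and N7. The drawing has one new bond, N4-N1, which closes a ring. In the product a five-membered ring, holding four nitrogens and one carbon, shares an edge with the six-membered ring, and the formal charges of the azide group are gone. The methyl group and the ester group stand on the same ring carbons on both sides of the arrow. What the structures leave open concerns the energy and the progress of the new bond, and the calculation supplies both. The setting, unless another is named: electronic energy, B3LYP-D3(BJ)/def2-SVP, the gas phase, with a barrier measured from the minimum at the reactant end of the path. For the bonds, the charges are IAO charges and the bond orders are of Wiberg's kind, in the IAO basis.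

Where does the transition state lie, with N4-N1 as the bond to watch? The transition state lies at 46% of the stretch of the path in which the bonds change. Once 46% of the stretch of the path in which the bonds change lies behind, the electronic energy at B3LYP-D3(BJ)/def2-SVP in the gas phase has come to 19.8 kcal/mol above the minimum at the reactant end of the path; N4-N1 measures 2.00 Å (bond order 0.43). How high is the barrier? The climb comes out as a 19.8 kcal/mol barrier at B3LYP-D3(BJ)/def2-SVP in the gas phase, in electronic energy, above the minimum at the reactant end of the path. Beside it stands a 19.7 kcal/mol barrier at ωB97M-V/def2-TZVP//B3LYP-D3(BJ)/def2-SVP in the gas phase, in electronic energy, above the minimum at the reactant end of the path. The path runs in one stage. How far has the bond change come at the transition state? Judged by how far the bond change has come at the transition state, 35% (under 40% early, over 60% late), the transition state is early; the per cent of the stretch says where it lies on the way, which is another measure. By what point has N4-N1 made half of its change? N4-N1 has made half of its change by 60% of the stretch of the path in which the bonds change.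

Then the atoms to look at are again N4 and N1. Once 97% of the stretch of the path in which the bonds change lies behind, the electronic energy at B3LYP-D3(BJ)/def2-SVP in the gas phase has come to 4.0 kcal/mol above the minimum at the reactant end of the path; N4-N1 measures 1.44 Å (bond order 1.11). From the point at 97% of that stretch the energy has 5.4 kcal/mol yet to fall to the minimum at the product end of the path. The calculation puts the step at a -1.4 kcal/mol reaction energy at B3LYP-D3(BJ)/def2-SVP in the gas phase, in electronic energy, between the minima at the two ends of the path.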